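Let us start with what is drawn. The reactant is `CC(C)NC(C)(N)C(C)O`, and with labels it is `C[CH:3](O)[C:2](C)(N)[NH:1][CH:4](C)C`. C2 is the carbon in the middle: it carries a methyl group, an amino group, the nitrogen N1 and the carbon C3. C3 bears a hydroxyl group and a methyl group. N1 is bonded to C4, the central carbon of an isopropyl group, and C4 carries the hydrogen H4. The products are `C[C:4](C)=[NH+:1][C-:2](C)N` and `C[CH2:3]O`. So C2-C3 breaks, C4-H4 breaks, and C3-H4 forms. H4 leaves C4 and ends on C3, and the fragment with C3 departs as ethanol. The fragment left over is drawn with a formal negative charge on C2 and a formal positive charge on N1. The reacting atoms H4, C4, N1, C2 and C3 form a ring of five atoms at the transition state.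

What would one expect from this alone? The forecaster reasoned that the small ring through which H4 travels should put the transition state up high. It reasoned that the electron pair of the breaking carbon-carbon bond would stay on C2, that C3 would leave with cationic character supported by its hydroxyl group, and that C4 would hand H4 over as a hydride. The forecaster judged that a product with separated charges would be costly in energy, so the transition state should be late. It expected the carbon-carbon bond to stretch before the hydrogen moves, and it pictured the path as running in two stages over one saddle. The forecaster thought that the ring, the charge separation and the weak support for the carbanion would combine into its value for the barrier.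

Now we walk along the path. Two conventions before any number: barriers are counted from the minimum at the reactant end of the path; unless something else is named they are given in electronic energy, in the gas phase, at B3LYP-D3(BJ)/def2-SVP, and bond orders are Wiberg bond orders in the IAO basis.

We stop in the middle of the stretch and look at all three bonds, asking where H4 still sits: at 49% of the stretch of the path in which the bonds change the electronic energy at B3LYP-D3(BJ)/def2-SVP in the gas phase is 56.8 kcal/mol above the minimum at the reactant end of the path, with C3-H4 at 1.94 Å (bond order 0.08), C2-C3 at 2.52 Å (0.43), C4-H4 at 1.11 Å (0.84).

As to the sequence, the blind forecast that C2-C3 would change before C3-H4 along the path holds: along the path C2-C3 changes before C3-H4. For the two bonds to H4 the calculation adds that along the path C4-H4 and C3-H4 change together.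

Where does the saddle point lie? Here the transition state comes at 74% of the stretch of the path in which the bonds change. The blind forecast that the transition state would be late holds: judged by how far the bond changes have come, the transition state is late.

What does the climb come to? The path's own top corresponds to a barrier of 70.1 kcal/mol in electronic energy above the minimum at the reactant end of the path at B3LYP-D3(BJ)/def2-SVP in the gas phase. On the same geometries, the second level yields a barrier of 80.7 kcal/mol in electronic energy above the minimum at the reactant end of the path at ωB97M-V/def2-TZVP//B3LYP-D3(BJ)/def2-SVP in the gas phase. On the height, the blind forecast of 52.0 kcal/mol for the barrier in electronic energy above the minimum at the reactant end of the path at B3LYP-D3(BJ)/def2-SVP in the gas phase lies 18.1 kcal/mol under the calculated value.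

Concerning the shape of the path, the blind forecast that the path would run in two stages does not hold: the path has a single stage.

Finally we go to the product end and look at where H4 has arrived and how far apart C2 and C3 stand: at 99% of the stretch of the path in which the bonds change the electronic energy at B3LYP-D3(BJ)/def2-SVP in the gas phase is 54.8 kcal/mol above the minimum at the reactant end of the path, with C3-H4 at 1.11 Å (bond order 0.87), C2-C3 at 2.91 Å (0.02), C4-H4 at 2.00 Å (0.07).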